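Notes to self on the hydrogen shift in `[O:9]=[CH:6][C@H:8]1[C@H:5]2CCN21`. The atoms that matter close a ring of five at the saddle point: H5, C5, C8, C6, O9. Reading it off the labelled reaction `C1C[C@H:5]2N1[C@H:8]2[CH:6]=[O:9]>>C1C[C+:5]2N1[C@H:8]2[CH-:6][OH:9]`: H5 starts on C5, the carbon that sits in both rings of the bicycle and is bonded to the nitrogen. C5 is bonded to C8, C8 carries the aldehyde carbon C6, and C6 is double-bonded to O9. In the step C5-H5 breaks and O9-H5 forms. The product `[OH:9][CH-:6][C@H:8]1[C+:5]2CCN21` is drawn with a positive formal charge on C5 and a negative one on C6, and with a hydroxyl group where the carbonyl oxygen was, so O9-C6 drops to a single bond. The bicyclic skeleton keeps all its ring bonds as drawn.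

The saddle point and the minima on both sides were optimised at B3LYP-D3(BJ)/def2-SVP; the two other levels are single points on those structures. Questions to keep open while reading on. How high is the climb for moving H5 across to O9? By how much does that number move when the level is changed, and in which direction? What does the charge-separated product cost?

Convention for everything below: energies are given in electronic energy at B3LYP-D3(BJ)/def2-SVP in the gas phase, unless something else is named, and a barrier is counted from the minimum at the reactant end of the path.

Shifts come ahead of the absolute values. For one of the two single-point levels, going from B3LYP-D3(BJ)/def2-SVP to M06-2X/def2-TZVP//B3LYP-D3(BJ)/def2-SVP, in electronic energy in the gas phase, raises the barrier, counted from the minimum at the reactant end of the path, by 1.3 kcal/mol. For the other one, going from B3LYP-D3(BJ)/def2-SVP to ωB97M-V/def2-TZVP//B3LYP-D3(BJ)/def2-SVP, in electronic energy in the gas phase, raises the barrier, counted from the minimum at the reactant end of the path, by 1.3 kcal/mol.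

Now the barriers themselves, same order of levels: with the saddle point and the minima on both sides kept as optimised at B3LYP-D3(BJ)/def2-SVP, the barrier in electronic energy above the minimum at the reactant end of the path in the gas phase comes to 97.5 kcal/mol at B3LYP-D3(BJ)/def2-SVP, 98.8 kcal/mol at M06-2X/def2-TZVP and 98.8 kcal/mol at ωB97M-V/def2-TZVP.

Reaction energies get their own paragraph. On the optimisation level the calculation gives a reaction energy in electronic energy between the minima at the two ends of the path at B3LYP-D3(BJ)/def2-SVP in the gas phase that comes to 65.3 kcal/mol. The next level in line gives a reaction energy in electronic energy between the minima at the two ends of the path at M06-2X/def2-TZVP//B3LYP-D3(BJ)/def2-SVP in the gas phase that comes to 66.9 kcal/mol. The remaining level gives a reaction energy in electronic energy between the minima at the two ends of the path at ωB97M-V/def2-TZVP//B3LYP-D3(BJ)/def2-SVP in the gas phase that comes to 68.3 kcal/mol.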